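The bonds to be made and broken are read from `C[C:8](C(=[OH+])/[CH:9]=[CH:4]/C)=[CH2:3]>>C[C+:8]1C(O)=[CH:9][C@H:4](C)[CH2:3]1`: C3-C4 forms, no bond breaks outright, and C3-C8 and C9-C4 each drop to a single bond. As drawn, from left to right, this step is a Nazarov cyclisation. The reactant `[CH2:3]=[C:8](C)C(=[OH+])/[CH:9]=[CH:4]/C` is an open chain of carbon atoms with a formal positive charge on its oxygen. That oxygen bears one hydrogen and is double-bonded to a carbon without a label, which stands between two carbon-carbon double bonds. On one side of it lies C8, which carries a methyl group and is double-bonded to the methylene end C3. C3 bears two hydrogens. On the other side lies C9, which carries one hydrogen and is double-bonded to C4. C4 bears one hydrogen and a methyl group, and the double bond between C9 and C4 is drawn trans. Read along the chain, the atoms run C3, C8, the unlabelled carbon, C9, C4, so C3 and C4 are its two ends, and a bond between them closes a ring of five carbon atoms. That ring stands in the product `C[C+:8]1[CH2:3][C@@H:4](C)[CH:9]=C1O`, where C3 is a ring methylene and C4 is a stereocentre with its hydrogen and methyl group, drawn with one defined configuration. C8 keeps its methyl group and now bears the formal positive charge. The unlabelled carbon carries a neutral hydroxyl group and a new double bond to C9, which keeps its one hydrogen. Both barriers are electronic energies in the gas phase, counted from the reactant at its lowest located minimum, on geometries from B3LYP-D3(BJ)/def2-SVP. At M06-2X/def2-TZVP this step's barrier is 18.0 kcal/mol, at ωB97M-V/def2-TZVP 17.2 kcal/mol: a move by -0.8 kcal/mol. Its class, 130 steps computed alike, has a median of -0.7 kcal/mol for that change, with eight of ten from -1.4 kcal/mol to -0.2 kcal/mol: this step lies inside that span. A next step of this class computed alike: its barrier at M06-2X/def2-TZVP plus the class's median, give or take 0.7 kcal/mol, is what to expect at ωB97M-V/def2-TZVP: it held in eight of ten or more of these steps. For this step too the sum came within the allowance: 17.3 kcal/mol, 0.1 kcal/mol from its barrier at ωB97M-V/def2-TZVP; with nothing added the two barriers lie 0.8 kcal/mol apart; this step is itself among the 130 steps counted.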